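`C[c:7]1[n:5][cH:6][cH:10][n:3][n:9]1.C[C:8](C)=[CH2:4]`

Question: what does exchanging one methyl group on C8 of the alkene for an isopropyl group do to the barrier of its addition across the ring `Cc1nccnn1`?

The reaction of the methyl member, as drawn, is `C[c:7]1[n:5][cH:6][cH:10][n:3][n:9]1.C[C:8](C)=[CH2:4]>>C[C@:7]12[N:5]=[CH:6][C@H:10]([N:3]=[N:9]1)[C:8](C)(C)[CH2:4]2`. On the ring, C7 carries a methyl group and stands between N5 and N9, while C10 carries a hydrogen and stands between C6 and N3. On the alkene, C4 is a bare methylene end and C8 carries two methyl groups. The alkene of the isopropyl member, `[CH2:4]=[C:8](C)C(C)C`, has an isopropyl group on C8 in place of one of these methyl groups. Two bonds form, C7-C4 and C10-C8, so the changed group stands directly on an atom that gains a bond, and C8 ends up bonded to four carbons. Across the same step, C4-C8 drops to a single bond, while N9-N3 and N5-C6 each rise to a double bond.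

The forecaster reasoned that both groups would act on the alkene almost alike electronically. It expected the size of the group on C8 to decide the matter. The forecaster thought that the isopropyl group would stand in the way of the ring as C10 approached C8. Its branches would have to eclipse the ring or turn outward, and neither should come free. The forecaster expected the methyl member to have the lower barrier and guessed a size for the gap.

Energies are given in electronic energy at ωB97M-V/def2-TZVP//B3LYP-D3(BJ)/def2-SVP in the gas phase, unless something else is named, and a barrier is counted from the separated molecules. As to the order of the two barriers, the blind forecast that the methyl member would have the lower barrier holds: the barrier in electronic energy above the separated molecules at ωB97M-V/def2-TZVP//B3LYP-D3(BJ)/def2-SVP in the gas phase for the methyl member, 20.9 kcal/mol, is lower than that for the isopropyl member, 22.5 kcal/mol. The size of the gap: the blind forecast of 1.5 kcal/mol for the gap by which the methyl member would lie below the other, both barriers taken in electronic energy above the separated molecules at ωB97M-V/def2-TZVP//B3LYP-D3(BJ)/def2-SVP in the gas phase, came out 0.1 kcal/mol too small, which counts as a hit. In the calculation, the barrier in electronic energy above the separated molecules at ωB97M-V/def2-TZVP//B3LYP-D3(BJ)/def2-SVP in the gas phase of the isopropyl member lies 1.6 kcal/mol above that of the methyl member.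

The two transition states come next, beginning at the atom that carries the change. The bond orders are of Wiberg's kind, in the IAO basis and the charges are IAO charges, at B3LYP-D3(BJ)/def2-SVP. The bond to look at is C10-C8, which closes on that atom, and beside it C7-C4 at the methylene end. For these two forming bonds and their four carbons, the two members are about the same in the mean share of their change in bond order that the two forming bonds have made, the charge on C7, the charge on C10, the charge on C4, the charge on C8 and the synchronicity, all at the transition state. On the position along the path, the transition state is central in both members. At the end of the step, the reaction energy in electronic energy between the separate, relaxed molecules of the two sides at ωB97M-V/def2-TZVP//B3LYP-D3(BJ)/def2-SVP in the gas phase for the methyl member, -17.1 kcal/mol, and that for the isopropyl member, -16.8 kcal/mol, are about the same. The barriers also have a second pair of values: the barrier in electronic energy above the separated molecules at B3LYP-D3(BJ)/def2-SVP in the gas phase for the methyl member, 17.6 kcal/mol, is lower than that for the isopropyl member, 18.7 kcal/mol.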